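I read the drawing and stay with it for a while: `N#C/[CH:5]=[CH:2]/[CH:8]=[CH2:9].c1ccc([C:1](c2ccccc2)=[S:4])cc1>>N#C[C@@H:5]1[CH:2]=[CH:8][CH2:9][S:4][C:1]1(c1ccccc1)c1ccccc1`. C5 carries the cyano group and sits at one end of the conjugated chain. C9 is the methylene end of that chain. C1 carries two phenyl groups and a double bond to S4. Two bonds form, C5-C1 and C9-S4. C1-S4 drops to a single bond. C5-C2 drops to a single bond. C8-C9 drops to a single bond. C2-C8 rises to a double bond. The product holds a six-membered ring with sulfur in it.

The step drawn here, read from left to right, is a hetero-Diels-Alder reaction of a diene with a thiocarbonyl compound.

That settles what happens. Now I turn to the climb. This path has one saddle point, and I want to pin down what its barrier means. How high is it? What number does it take in each kind of energy? From which zero do I count?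

I fix the convention now: unless something else is named, barriers are counted from the separated molecules and given in electronic energy, in the gas phase, at ωB97M-V/def2-TZVP//B3LYP-D3(BJ)/def2-SVP. On that footing the calculation gives a barrier of 12.7 kcal/mol at ωB97M-V/def2-TZVP//B3LYP-D3(BJ)/def2-SVP in the gas phase, in electronic energy, above the separated molecules.

Next I put in zero-point energy. Now I have a barrier of 13.9 kcal/mol at ωB97M-V/def2-TZVP//B3LYP-D3(BJ)/def2-SVP in the gas phase, in electronic energy with zero-point energy, above the separated molecules. Enthalpy is the next kind on my way. Here I write down a barrier of 13.3 kcal/mol at ωB97M-V/def2-TZVP//B3LYP-D3(BJ)/def2-SVP in the gas phase, in enthalpy, above the separated molecules.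

Now the quantity that enters a rate. Its activation value is the thermodynamic gap between the saddle point and the state it is counted from, at fixed temperature and pressure. For this step I get a barrier of 27.7 kcal/mol at ωB97M-V/def2-TZVP//B3LYP-D3(BJ)/def2-SVP in the gas phase, in free energy (harmonic, 1 atm), above the separated molecules. Then I change the treatment of the low modes. That step brings me to a barrier of 28.3 kcal/mol at ωB97M-V/def2-TZVP//B3LYP-D3(BJ)/def2-SVP in the gas phase, in free energy (low modes after Grimme, 1 atm), above the separated molecules. The standard state comes last. I switch it and note a barrier of 25.9 kcal/mol at ωB97M-V/def2-TZVP//B3LYP-D3(BJ)/def2-SVP in the gas phase, in free energy (harmonic, 1 M), above the separated molecules. With the low modes treated as well, I note a barrier of 26.4 kcal/mol at ωB97M-V/def2-TZVP//B3LYP-D3(BJ)/def2-SVP in the gas phase, in free energy (low modes after Grimme, 1 M), above the separated molecules.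

All of that started from the separated molecules. The two partners also form a complex, and I take that as a second zero. From there the calculation has a barrier of 17.3 kcal/mol at ωB97M-V/def2-TZVP//B3LYP-D3(BJ)/def2-SVP in the gas phase, in electronic energy, above the complex of the two partners. I repeat the count for free energy and find a barrier of 20.8 kcal/mol at ωB97M-V/def2-TZVP//B3LYP-D3(BJ)/def2-SVP in the gas phase, in free energy (harmonic, 1 atm), above the complex of the two partners. Switching the standard state gives a barrier of 20.8 kcal/mol at ωB97M-V/def2-TZVP//B3LYP-D3(BJ)/def2-SVP in the gas phase, in free energy (harmonic, 1 M), above the complex of the two partners.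

How far apart do the two zeros lie? Counted from the complex of the two partners the barrier in electronic energy at B3LYP-D3(BJ)/def2-SVP in the gas phase is 7.0 kcal/mol higher than counted from the separated molecules. The depth of the complex is no sharp number here: in a double-zeta basis close partners borrow each other's basis functions, and that lowers both the complex and the transition state by a few kcal/mol against the separated molecules.

Now I follow the path down to the ring.

The path shows a -18.6 kcal/mol reaction energy at B3LYP-D3(BJ)/def2-SVP in the gas phase, in electronic energy, between the minima at the two ends of the path.

The step has a -27.4 kcal/mol reaction energy at ωB97M-V/def2-TZVP//B3LYP-D3(BJ)/def2-SVP in the gas phase, in electronic energy, between the minima at the two ends of the path.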